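`c1ccc([C:3]#[N+:4][CH2-:5])cc1.c1coc([C:2]#[CH:1])c1`

Note to self, reading this step off the structures. A phenyl ring sits on C3 of the dipole and a furan ring on C2 of the alkyne, attached through the furan carbon next to the ring oxygen. C5 is a methylene end with two hydrogens, and C1 is the terminal alkyne carbon with one hydrogen. The reaction as drawn: `c1ccc([C:3]#[N+:4][CH2-:5])cc1.c1coc([C:2]#[CH:1])c1>>c1ccc([C:3]2=[N:4][CH2:5][CH:1]=[C:2]2c2ccco2)cc1`. As drawn, from left to right, this step is a 1,3-dipolar cycloaddition of a nitrile ylide to an alkyne.

Left side, two molecules. The dipole is a chain of three heavy atoms, C3, N4 and C5: C3 is triple-bonded to N4, which carries the formal positive charge, and C5 is singly bonded to N4 and carries the formal negative charge. In the alkyne, C1 is triple-bonded to C2.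

Right side, one molecule: a five-membered ring of four carbons and one nitrogen, with no formal charges. Two bonds form. C3-C2 is a new bond between the phenyl-bearing carbon and the furan-bearing carbon. C5-C1 is a new bond between the methylene end and the terminal alkyne carbon. No bond breaks as drawn. C2-C1 drops to a double bond inside the new ring. The carbon-nitrogen triple bond of the dipole is drawn as a double bond in the product, from the phenyl-bearing carbon to the ring nitrogen. The old methylene end is now a ring methylene between that nitrogen and C1. The phenyl and furan rings stand on adjacent ring atoms.

The comparison is of electronic energies in the gas phase; a reaction energy is the difference between the separate, relaxed molecules of the two sides; one set of geometries, optimised at B3LYP-D3(BJ)/def2-SVP, serves both levels. At B3LYP-D3(BJ)/def2-SVP this step's reaction energy is -92.8 kcal/mol; at ωB97M-V/def2-TZVP it is -96.8 kcal/mol: a shift of -4.0 kcal/mol. For this class (296 counted steps), the median shift is -2.9 kcal/mol, with eight of ten between -4.5 kcal/mol and -2.2 kcal/mol; this step, one of those counted, lies inside that span. As to a further step of the class, take 2.9 kcal/mol off the value at B3LYP-D3(BJ)/def2-SVP, and the result estimates that step's reaction energy at ωB97M-V/def2-TZVP, allowing 1.6 kcal/mol, as far as that span reaches from the median; such a margin covers the move from one level to the other and says nothing of the error left at the second. Applied to this step, the rule turns -92.8 kcal/mol into -95.7 kcal/mol (less 2.9 kcal/mol); the value computed at ωB97M-V/def2-TZVP is -96.8 kcal/mol; the difference, 1.1 kcal/mol, is inside the margin.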